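Look at the structures as drawn and ask which groups sit on or next to the reacting atoms: `O=[C:1]1C[C@H]2[NH:9][C@H:8]21>>O=[C:1]1C[C@H]2[NH+:9]1[CH-:8]2`. The bonds that change in this step: a carbon-nitrogen bond forms and a carbon-carbon bond breaks; the members of its class, steps that start from one molecule, drawn from two public data sets and recomputed here, share this pattern. Membership goes by the changing bonds and by which of them share an atom, not by what else the molecule bears; the largest member has 10 non-hydrogen atoms.

What are you looking at? The reactant is a fused bicycle of five ring atoms: a four-membered ketone ring and a three-membered ring holding the nitrogen share one carbon-carbon edge. What sits on C1? It carries the carbonyl oxygen and is bonded to a methylene carbon and to C8. And C8? It bears one hydrogen and is bonded to C1, to N9 and to the methine carbon at the ring fusion. N9 is a secondary amine nitrogen with one hydrogen, bonded to C8 and to that same methine carbon. You can see that C1 and N9 are both attached to C8.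

Which bonds change? C1-C8 breaks and C1-N9 forms, and the carbonyl carbon ends up on the nitrogen. At the saddle point, C1, C8 and N9 form a ring of three atoms. What is new in the product? You get a four-membered ring of C1, N9, the methine carbon and the methylene carbon. N9, with bonds to C1, C8, the methine carbon and one hydrogen, bears a formal positive charge. C8, with one hydrogen, bears a formal negative charge.

Barriers from the minimum at the reactant end of the path, in electronic energy, in the gas phase, on geometries optimised at B3LYP-D3(BJ)/def2-SVP. From M06-2X/def2-TZVP to ωB97M-V/def2-TZVP this step's barrier goes from 52.5 kcal/mol to 52.8 kcal/mol: by +0.3 kcal/mol. Among the 297 steps of its class computed alike the median move is -0.6 kcal/mol; between -1.4 kcal/mol and +2.3 kcal/mol lie eight of ten: this step lies inside that span. The class's median move, -0.6 kcal/mol, is smaller than the allowance, so it is the allowance that counts; for a next step of this class computed alike, add the class's median to its barrier at M06-2X/def2-TZVP and allow 2.9 kcal/mol either way for the barrier at ωB97M-V/def2-TZVP: the sum lay that near in eight of ten or more of the steps counted. Taken as it is, this step's barrier at M06-2X/def2-TZVP misses the one at ωB97M-V/def2-TZVP by 0.3 kcal/mol; the sum with the median, 51.9 kcal/mol, is 0.9 kcal/mol off, within the allowance; for this one step adding the median widens the miss. This step belongs to the 297 steps counted.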